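Which bonds change in this step, between which atoms, and what sits at the reacting atoms? In the amine borane `C1CC1[NH2+:1][BH3-:5]`, N1 carries a cyclopropyl group, H1, a second hydrogen and B5, and B5 carries H5 and two further hydrogens; N1 bears the formal positive charge and B5 the formal negative charge. In the imine `C/[N:6]=[CH:9]/C1CC1`, N6 carries a methyl group and C9 carries a cyclopropyl group and one hydrogen, with a double bond between N6 and C9. On the product side stand the aminoborane `C1CC1[NH:1][BH2:5]`, where N1 carries the cyclopropyl group, one hydrogen and B5, and B5 carries two hydrogens, and the amine `C[NH:6][CH2:9]C1CC1`, where N6 carries the methyl group, the former H1 and C9, and C9 carries the cyclopropyl group, the former H5 and one further hydrogen. As drawn, from left to right, this step is a transfer of two hydrogens from an amine borane to an imine. H5 passes from B5 to C9: B5-H5 breaks and H5-C9 forms. H1 passes from N1 to N6: H1-N1 breaks and H1-N6 forms. C9-N6 drops to a single bond. Both formal charges of the amine borane are absent on the product side. Each reaction energy is taken between the separate, relaxed molecules of the two sides; electronic energies in the gas phase are used throughout; both levels are run on one set of geometries, from B3LYP-D3(BJ)/def2-SVP. The reaction energy of this step is -24.8 kcal/mol at M06-2X/def2-TZVP, -23.9 kcal/mol at ωB97M-V/def2-TZVP: the reaction energy shifts by +0.9 kcal/mol. Over 127 counted steps of this class, the shift has its median at +1.2 kcal/mol; +0.8 kcal/mol to +1.6 kcal/mol holds eight of ten; this step is among those counted and lies inside that span. On a further step of the class, add 1.2 kcal/mol to its reaction energy at M06-2X/def2-TZVP to estimate the one at ωB97M-V/def2-TZVP; 0.4 kcal/mol is the margin (how far that span reaches from its median); that margin is on the change of level alone. For this step the rule yields -24.8 kcal/mol plus 1.2 kcal/mol, that is -23.6 kcal/mol; the value computed at ωB97M-V/def2-TZVP is -23.9 kcal/mol; the difference, 0.3 kcal/mol, is inside the margin.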